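Note to self, reading the step off the drawing: `CC(=O)c1cccc([C:4]#[N+:8][S-:3])c1.Cl[C:2]#[CH:9]>>CC(=O)c1cccc(-[c:4]2[n:8][s:3][c:2](Cl)[cH:9]2)c1`.

Left side, the bigger molecule: C4 carries a benzene ring, and that ring has an acetyl group meta to the point of attachment. C4 is triple-bonded to N8, which has the positive formal charge, and N8 is joined to the terminal S3, which has the negative one. Left side, the small molecule: an alkyne with chlorine on C2 and hydrogen on C9. In the product a five-membered ring has appeared, made of C4, N8, S3, C2 and C9, and the formal charges are gone. Two bonds form: C4-C9 and S3-C2. So the chlorine-bearing carbon ends up bonded to sulfur, and the hydrogen-bearing carbon ends up bonded to the carbon that holds the benzene ring. The step drawn here, read from left to right, is a 1,3-dipolar cycloaddition of a nitrile sulfide to an alkyne.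

The saddle point and the minima on both sides were optimised at B3LYP-D3(BJ)/def2-SVP, and the other two levels in these notes are single points on those structures. Open for now: what barrier belongs to each level? What reaction energy belongs to each? And how far, and in which direction, does each barrier stand from the one at the level of the optimisation? The level is B3LYP-D3(BJ)/def2-SVP in the gas phase and the energies are given in electronic energy, unless something else is named; a barrier is counted from the separated molecules.

Barriers, then. For this ring closure the calculation gives an 8.4 kcal/mol barrier in electronic energy above the separated molecules at B3LYP-D3(BJ)/def2-SVP in the gas phase. The single point next in line comes to a 9.8 kcal/mol barrier in electronic energy above the separated molecules at PBE0-D3(BJ)/def2-TZVP//B3LYP-D3(BJ)/def2-SVP in the gas phase. The remaining single point brings a 12.3 kcal/mol barrier in electronic energy above the separated molecules at ωB97M-V/def2-TZVP//B3LYP-D3(BJ)/def2-SVP in the gas phase.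

Now the reaction energies, taking the levels in the same order. The optimisation level has a reaction energy in electronic energy between the separate, relaxed molecules of the two sides at B3LYP-D3(BJ)/def2-SVP in the gas phase that comes to -85.4 kcal/mol. Next stands a reaction energy in electronic energy between the separate, relaxed molecules of the two sides at PBE0-D3(BJ)/def2-TZVP//B3LYP-D3(BJ)/def2-SVP in the gas phase that comes to -94.7 kcal/mol. The remaining single point has a reaction energy in electronic energy between the separate, relaxed molecules of the two sides at ωB97M-V/def2-TZVP//B3LYP-D3(BJ)/def2-SVP in the gas phase that comes to -91.8 kcal/mol.

Back to the saddle point, for the shift at each level. Going from B3LYP-D3(BJ)/def2-SVP to PBE0-D3(BJ)/def2-TZVP//B3LYP-D3(BJ)/def2-SVP, in electronic energy in the gas phase, raises the barrier, counted from the separated molecules, by 1.4 kcal/mol. For the remaining level, going from B3LYP-D3(BJ)/def2-SVP to ωB97M-V/def2-TZVP//B3LYP-D3(BJ)/def2-SVP, in electronic energy in the gas phase, raises the barrier, counted from the separated molecules, by 4.0 kcal/mol.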